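Look at the drawing and ask what sits on the reacting atoms: `CC(C)(C)[C:6]#[N+:4][S-:9].FC(F)(F)[C:1]#[CH:7]>>CC(C)(C)[c:6]1[n:4][s:9][cH:7][c:1]1C(F)(F)F`. A tert-butyl group stands on C6, the carbon end of the chain C6, N4, S9. On the alkyne, a trifluoromethyl group stands on C1, and C7 carries a hydrogen. Which bonds must form? Two: C6-C1 and S9-C7. The product is a five-membered ring.

As drawn, from left to right, this step is a 1,3-dipolar cycloaddition of a nitrile sulfide to an alkyne.

What would you expect from these structures? The forecaster judged the nitrile sulfide a high-energy dipole with a soft sulfur end. The trifluoromethyl group should lower the empty orbital of the alkyne, and the forecaster took it to make C1 the electrophilic carbon, which is probably mistaken, as this group usually makes the far carbon, C7, the electrophilic one. On the forecaster's premise, you would expect C6 to attack C1, and S9 would take C7. The forecaster reasoned that the frontier orbital gap would be small. It pictured an early transition state with long forming bonds. And the far end of the step? The forecaster reasoned that the dipole would lose its charge-separated character. Two strong sigma bonds should form, and the product ring should add its own stabilisation.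

How high is the climb? Energies are given in electronic energy at ωB97M-V/def2-TZVP//B3LYP-D3(BJ)/def2-SVP in the gas phase, unless something else is named, and a barrier is counted from the separated molecules. The calculation gives a 7.9 kcal/mol barrier in electronic energy above the separated molecules at ωB97M-V/def2-TZVP//B3LYP-D3(BJ)/def2-SVP in the gas phase. The blind forecast of 11.0 kcal/mol for the barrier in electronic energy above the separated molecules at ωB97M-V/def2-TZVP//B3LYP-D3(BJ)/def2-SVP in the gas phase lies 3.1 kcal/mol over the calculated value.

Now go through the kinds of energy, one at a time. What does zero-point energy do? The climb comes out as an 8.7 kcal/mol barrier in electronic energy with zero-point energy above the separated molecules at ωB97M-V/def2-TZVP//B3LYP-D3(BJ)/def2-SVP in the gas phase. Enthalpy brings an 8.4 kcal/mol barrier in enthalpy above the separated molecules at ωB97M-V/def2-TZVP//B3LYP-D3(BJ)/def2-SVP in the gas phase. Next you meet a 20.6 kcal/mol barrier in free energy (harmonic, 1 atm) above the separated molecules at ωB97M-V/def2-TZVP//B3LYP-D3(BJ)/def2-SVP in the gas phase.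

What are low modes after Grimme? Each vibration gets an entropy between that of a harmonic oscillator and that of a free rotor, closer to the rotor the softer the vibration, while zero-point energy and enthalpy stay harmonic. That treatment gives a 21.2 kcal/mol barrier in free energy (low modes after Grimme, 1 atm) above the separated molecules at ωB97M-V/def2-TZVP//B3LYP-D3(BJ)/def2-SVP in the gas phase. For the other standard state you have an 18.7 kcal/mol barrier in free energy (harmonic, 1 M) above the separated molecules at ωB97M-V/def2-TZVP//B3LYP-D3(BJ)/def2-SVP in the gas phase and a 19.3 kcal/mol barrier in free energy (low modes after Grimme, 1 M) above the separated molecules at ωB97M-V/def2-TZVP//B3LYP-D3(BJ)/def2-SVP in the gas phase.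

And the level of theory? With the saddle point and the minima on both sides kept as optimised at B3LYP-D3(BJ)/def2-SVP, the barrier in electronic energy above the separated molecules in the gas phase comes to 2.4 kcal/mol at B3LYP-D3(BJ)/def2-SVP, 7.3 kcal/mol at M06-2X/6-31G(d), 2.4 kcal/mol at PBE0-D3(BJ)/def2-SVP and 7.9 kcal/mol at ωB97M-V/def2-TZVP. Set against the level of the geometry, going from B3LYP-D3(BJ)/def2-SVP to M06-2X/6-31G(d)//B3LYP-D3(BJ)/def2-SVP, in electronic energy in the gas phase, raises the barrier, counted from the separated molecules, by 4.9 kcal/mol. In the same comparison, going from B3LYP-D3(BJ)/def2-SVP to PBE0-D3(BJ)/def2-SVP//B3LYP-D3(BJ)/def2-SVP, in electronic energy in the gas phase, moves the barrier, counted from the separated molecules, by 0.0 kcal/mol, which counts as about the same.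

Where does the step lead? It ends at a reaction energy of -88.9 kcal/mol in electronic energy between the separate, relaxed molecules of the two sides at ωB97M-V/def2-TZVP//B3LYP-D3(BJ)/def2-SVP in the gas phase. The blind forecast of -74.0 kcal/mol for the reaction energy in electronic energy between the separate, relaxed molecules of the two sides at ωB97M-V/def2-TZVP//B3LYP-D3(BJ)/def2-SVP in the gas phase lies 14.9 kcal/mol over the calculated value. You also meet a reaction energy of -81.3 kcal/mol in electronic energy between the minima at the two ends of the path at ωB97M-V/def2-TZVP//B3LYP-D3(BJ)/def2-SVP in the gas phase. Last comes a reaction energy of -75.1 kcal/mol in electronic energy between the minima at the two ends of the path at B3LYP-D3(BJ)/def2-SVP in the gas phase.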